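A: Two bonds to hydrogen have to change in `CC(=O)/[C:3](=[CH:8]/[CH-:1][N+:9](C)=[CH2:10])[CH3:7]>>CC(=O)[C:3](/[CH:8]=[CH:1]\[N:9](C)[CH3:10])=[CH2:7]`: H7-C7 breaks and H7-C10 forms.

B: And the rest of the chain?

A: C7-C3 rises to a double bond, C3-C8 drops to a single bond, C8-C1 rises to a double bond, and N9-C10 drops to a single bond. The formal charges on C1 and N9 in the drawing are gone from the product.

B: What is the step called, then?

A: As drawn, from left to right, this step is a [1,6] shift of hydrogen from a methyl group, cis to the dipole on the far carbon of the vinyl group, to the methylene end of a vinyl azomethine ylide, giving an N-methyl-1-aminodiene.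

B: So H7 travels from C7 to C10, and the chain between them runs through C3, C8, C1 and N9. Two questions are open. How high is the saddle point on that route? And when someone quotes the barrier, which number is meant, and does it move with the kind of energy?

A: Start from the convention: unless something else is named, barriers are counted from the minimum at the reactant end of the path and given in electronic energy, in the gas phase, at ωB97M-V/def2-TZVP//B3LYP-D3(BJ)/def2-SVP.

B: How high is it on that footing?

A: The hydrogen transfer faces a barrier that comes to 6.8 kcal/mol in electronic energy above the minimum at the reactant end of the path at ωB97M-V/def2-TZVP//B3LYP-D3(BJ)/def2-SVP in the gas phase.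

B: That is the bare electronic number. Now bring in the zero-point term.

A: The same saddle point then has a barrier that comes to 4.8 kcal/mol in electronic energy with zero-point energy above the minimum at the reactant end of the path at ωB97M-V/def2-TZVP//B3LYP-D3(BJ)/def2-SVP in the gas phase.

B: And with the thermal terms of enthalpy?

A: The migration of H7 meets a barrier that comes to 4.1 kcal/mol in enthalpy above the minimum at the reactant end of the path at ωB97M-V/def2-TZVP//B3LYP-D3(BJ)/def2-SVP in the gas phase.

B: Next comes the free energy. What is that quantity at a saddle point?

A: The free energy of activation is the difference in Gibbs free energy between the transition state and the reactant at a chosen temperature and standard state. Here the step has a barrier that comes to 5.5 kcal/mol in free energy (harmonic, 1 atm) above the minimum at the reactant end of the path at ωB97M-V/def2-TZVP//B3LYP-D3(BJ)/def2-SVP in the gas phase.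

B: That treats every low mode as harmonic. What about the treatment after Grimme?

A: That treatment yields a barrier that comes to 5.4 kcal/mol in free energy (low modes after Grimme, 1 atm) above the minimum at the reactant end of the path at ωB97M-V/def2-TZVP//B3LYP-D3(BJ)/def2-SVP in the gas phase.

B: And the standard state?

A: With the molar state, the harmonic treatment brings a barrier that comes to 5.5 kcal/mol in free energy (harmonic, 1 M) above the minimum at the reactant end of the path at ωB97M-V/def2-TZVP//B3LYP-D3(BJ)/def2-SVP in the gas phase. The treatment after Grimme brings a barrier that comes to 5.4 kcal/mol in free energy (low modes after Grimme, 1 M) above the minimum at the reactant end of the path at ωB97M-V/def2-TZVP//B3LYP-D3(BJ)/def2-SVP in the gas phase.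

B: Where does the step lead?

A: The step has a reaction energy of -20.1 kcal/mol in electronic energy between the minima at the two ends of the path at ωB97M-V/def2-TZVP//B3LYP-D3(BJ)/def2-SVP in the gas phase.

B: The path shows a reaction energy of -15.4 kcal/mol in electronic energy between the minima at the two ends of the path at B3LYP-D3(BJ)/def2-SVP in the gas phase.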